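`Cl[B:2](Cl)[CH2:5]/[CH:6]=[CH:9]/C1CCCC1`

Two chlorine atoms sit on boron B2, and a cyclopentyl ring sits on C9: `Cl[B:2](Cl)[CH2:5]/[CH:6]=[CH:9]/C1CCCC1>>Cl[B:2](Cl)[C@H:9](C1CCCC1)[CH:6]=[CH2:5]`. The reactant is a dichloroborane: B2 has a single carbon partner, the methylene carbon C5, and C5 leads on to C6, which is double-bonded to C9. C6 and C9 each carry one hydrogen, and across that double bond C5 and the cyclopentyl ring stand on opposite sides, the (E) form as drawn. The five-membered ring is saturated and joined to C9 through one of its carbons. One molecule goes in and one comes out, an isomer of it. Boron moves from one end of the three-carbon chain to the other. B2-C5 breaks and B2-C9 forms; C6-C9 drops to a single bond and C5-C6 rises to a double bond. The product has boron on C9, now a stereocentre bearing B2, the cyclopentyl ring and one hydrogen, and C5 is the methylene end of a new vinyl group on C9.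

32 reactions that we have computed ourselves make up a card (a summary in numbers, counted over reactions of one class) of this reaction's class: each is, as drawn, a 1,3-borotropic shift of an allylboron compound; these reactions all start from an allyldichloroborane with an (E) group on the far end carbon of the allyl part. Electronic energies throughout, at ωB97M-V/def2-TZVP//B3LYP-D3(BJ)/def2-SVP in the gas phase; barriers are measured from the minimum at the reactant end of the path. 22.5 kcal/mol is the card's median barrier, and 21.0 kcal/mol to 25.6 kcal/mol holds eight of ten of its barriers. The card's test on itself: each member is left out in turn and given the median of the others; the mean absolute error is 1.3 kcal/mol, and 84% of the estimates lie within two kcal/mol. The estimate for this reaction is 22.5 kcal/mol: the median of the members beside it. 20.6 kcal/mol is the barrier from this reaction's own calculation. Against the card's middle eight tenths this barrier lies under the span's lower end. Estimate and calculation lie 1.9 kcal/mol apart, the estimate too high; on the mean the card errs by 1.3 kcal/mol, so this miss is the larger. At the saddle point, the card has B2-C9 between 1.73 Å and 1.77 Å in eight of ten reactions and estimates 1.76 Å; calculated: 1.74 Å; the card has B2-C5 between 1.85 Å and 1.92 Å in eight of ten reactions and estimates 1.89 Å; calculated: 1.87 Å.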